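`Clc1ccccc1[C:3](=[CH2:7])[N-:9][N+:6]#[C:2]c1ccccc1`

How close do the two end carbons, C2 and C7, stand at the transition state of this step? Here is the step as drawn: `Clc1ccccc1[C:3](=[CH2:7])[N-:9][N+:6]#[C:2]c1ccccc1>>Clc1ccccc1[C:3]1=[N:9][N:6]=[C:2](c2ccccc2)[CH2:7]1`.

Read the left side with me. C3 carries a chlorophenyl group, with the chlorine on the ring position next to the point of attachment. C3 is also double-bonded to the methylene end, C7, and single-bonded to N9, which bears a formal negative charge. N9 is joined to N6, which bears a formal positive charge, and N6 is triply bonded to C2. C2 carries a plain phenyl group. Now look at the right side: you see a five-membered ring of C3, N9, N6, C2 and C7, and neither formal charge remains.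

The step drawn here, read from left to right, is a 1,5-electrocyclisation of an N-vinyl nitrile imine.

Which bonds have to change? The one bond drawn as new is C2-C7, and nothing is drawn as breaking. The other changes lie along the chain. C3-C7 is double on the left and single on the right. N9-C3 is single on the left and double on the right. C2-N6 is triple on the left and double on the right. So you have three questions to ask. How far apart are the closing carbons at the saddle point? How far has each of these bonds moved there? And what does the climb cost?

Take the distance. The optimised structure has a C2-C7 distance of 2.43 Å at the transition state, and the path ends with a C2-C7 distance of 1.50 Å at the product end of the path.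

The charges are IAO charges and the bond orders are of Wiberg's kind, in the IAO basis, at B3LYP-D3(BJ)/def2-SVP. What about the new bond at that point? The saddle point carries a bond order of 0.31 for C2-C7 at the transition state, and C2-C7 stands at 25% of its change in bond order. And the three drawn changes along the chain? Here you find a bond order of 1.26 for N9-C3, a bond order of 1.97 for C2-N6 and a bond order of 1.54 for C3-C7.

What happens to the charge on the closing carbons on the way up? At C7 you find -0.36 e on C7 at the reactant end of the path, then -0.36 e on C7 at the transition state. At C2 you find 0.06 e on C2 at the reactant end of the path, then 0.04 e on C2 at the transition state.

So where on the path are you? This is an early transition state, and the path runs in one stage.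

How high is the climb, then? For this, energies are given in electronic energy at ωB97M-V/def2-TZVP//B3LYP-D3(BJ)/def2-SVP in the gas phase, unless something else is named, and a barrier is counted from the minimum at the reactant end of the path. The calculation gives a barrier of 12.1 kcal/mol in electronic energy above the minimum at the reactant end of the path at ωB97M-V/def2-TZVP//B3LYP-D3(BJ)/def2-SVP in the gas phase. And where does the step end? It ends at the ring, with a reaction energy of -53.7 kcal/mol in electronic energy between the minima at the two ends of the path at ωB97M-V/def2-TZVP//B3LYP-D3(BJ)/def2-SVP in the gas phase.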